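The bonds to be made and broken carry their atom labels in the reaction `[CH-:5]=[NH2+:4].CNC(C)[CH2:6]C>>CNC(C)[CH:6](C)[CH2:5][NH2:4]`. The steps of one class all share one pattern of changing bonds between the same elements; in this step a carbon-carbon bond forms, a carbon-hydrogen bond forms, a carbon-hydrogen bond breaks and a carbon-nitrogen double bond becomes a single bond; the members are steps that start from two molecules, taken from a public data set and computed anew. For the class it counts which bonds change and which of them share an atom, nothing else in the molecules; no member has more than 10 non-hydrogen atoms. One reactant consists of two non-hydrogen atoms, C5 and N4, joined by a double bond. C5 bears one hydrogen and a formal negative charge; N4 bears two hydrogens and a formal positive charge, and the molecule is neutral overall. The other reactant is a secondary amine with no formal charge on any atom. Its nitrogen bears one hydrogen, a methyl group and a butyl chain attached through the second carbon of that chain. C6 is the methylene carbon of the chain: it bears H6, a second hydrogen, a methyl group and the neighbouring carbon that holds the amine nitrogen. Two bonds form and one breaks: C6-H6 breaks, while C5-H6 and C6-C5 form. These three bonds share their atoms, with each of C5, C6 and H6 standing in two of them. C5-N4 drops to a single bond in the same step. At the saddle point three of the four named atoms form a ring, and the fourth labelled atom lies outside it. The product is a diamine with a new carbon-carbon bond, C6-C5: C5 is now a methylene carbon bearing the former H6, a second hydrogen and the amino group of N4, C6 now bears one hydrogen, and the formal charges are gone. Measured from the separated molecules, the two barriers share one level, B3LYP-D3(BJ)/def2-SVP, which also gave geometries and harmonic frequencies; each gas counts as ideal, 1 atm, 298.15 K; in this class two molecules meet at the saddle point. A free energy of activation holds more than the electronic barrier: the changes in zero-point energy and thermal enthalpy, and the entropy change times minus the temperature. This step's barrier goes from 15.1 kcal/mol in electronic energy to 26.0 kcal/mol in free energy: by +10.9 kcal/mol. The entropy term alone comes to +12.0 kcal/mol: at the saddle point two molecules move as one unit, and free motion has turned into vibration. +9.3 kcal/mol is the median correction over 38 of the class's steps, and +7.8 kcal/mol to +10.6 kcal/mol holds four in five of them; the step told here lies over that range. With only the electronic barrier of a further step in hand: add 9.3 kcal/mol, keep 1.5 kcal/mol as margin; at least four of five counted steps lay inside. For this step the sum is 24.4 kcal/mol, the computed barrier 26.0 kcal/mol: a gap of 1.6 kcal/mol, outside the margin. B3LYP-D3(BJ)/def2-SVP puts this step's electronic barrier too low: on the same geometries ωB97M-V/def2-TZVP gives 24.9 kcal/mol.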